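`Cl/[CH:2]=[CH:6]/[CH:4]=[CH2:9].O=C1C=CC(=O)[CH:7]=[C:3]1F`

Six atoms carry every change in this step, and at the saddle point they stand as a ring: C9, C4, C6 and C2 from the chlorodiene, C3 and C7 from the fluorinated quinone. The whole step, with its labels, is `Cl/[CH:2]=[CH:6]/[CH:4]=[CH2:9].O=C1C=CC(=O)[CH:7]=[C:3]1F>>O=C1C=CC(=O)[C@@H:7]2[CH2:9][CH:4]=[CH:6][C@@H:2](Cl)[C@:3]12F`.

What can be read off the drawings alone? In `Cl/[CH:2]=[CH:6]/[CH:4]=[CH2:9]` the chlorine sits on C2 and the methylene end is C9. In `O=C1C=CC(=O)[CH:7]=[C:3]1F` the fluorine sits on C3, and C7 beside it carries a hydrogen. C9-C7 forms and C2-C3 forms. C9-C4 drops to a single bond, C6-C2 drops to a single bond, and C7-C3 drops to a single bond. C4-C6 rises to a double bond. The product `O=C1C=CC(=O)[C@@]2(F)[C@H](Cl)C=CC[C@@H]12` holds a new six-membered carbon ring joined to the quinone ring, with chlorine and fluorine on neighbouring carbons. The shape found for the transition state is exo.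

Where were the structures located? Saddle point and minima on both sides were optimised at B3LYP-D3(BJ)/def2-SVP in the gas phase; each further level is a single point on those geometries. A sceptic then has to ask what a barrier means before quoting one. To settle the convention: what follows is electronic energy at B3LYP-D3(BJ)/def2-SVP in the gas phase wherever nothing else is named, with each barrier counted from the separated molecules.

Three things remain open. What does the dispersion term contribute to the barrier? What does another basis set with the same functional and the same correction do to it? And what does a different functional with a different basis set do?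

On the dispersion term, the answer is that at B3LYP-D3(BJ)/def2-SVP, in electronic energy, the D3(BJ) dispersion term lowers the barrier, counted from the separated molecules, by 12.1 kcal/mol.

With the second basis set, set against B3LYP-D3(BJ)/def2-SVP, B3LYP-D3(BJ)/6-31G(d)//B3LYP-D3(BJ)/def2-SVP moves the barrier, counted from the separated molecules, by 0.2 kcal/mol, which counts as about the same, both in electronic energy in the gas phase.

For the remaining level, set against B3LYP-D3(BJ)/def2-SVP, PBE0-D3(BJ)/def2-TZVP//B3LYP-D3(BJ)/def2-SVP raises the barrier, counted from the separated molecules, by 1.3 kcal/mol, both in electronic energy in the gas phase.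

How high, then, does the saddle point stand in each description? At the geometry's own level the climb is an 11.8 kcal/mol barrier in electronic energy above the separated molecules at B3LYP-D3(BJ)/def2-SVP in the gas phase. With the correction left out, the calculation on the same geometries yields a 23.8 kcal/mol barrier in electronic energy above the separated molecules at B3LYP/def2-SVP//B3LYP-D3(BJ)/def2-SVP in the gas phase. The second basis set brings a 12.0 kcal/mol barrier in electronic energy above the separated molecules at B3LYP-D3(BJ)/6-31G(d)//B3LYP-D3(BJ)/def2-SVP in the gas phase. The remaining level returns a 13.0 kcal/mol barrier in electronic energy above the separated molecules at PBE0-D3(BJ)/def2-TZVP//B3LYP-D3(BJ)/def2-SVP in the gas phase.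

And what lies on the far side of the saddle point, taken in the same order of levels? The optimisation level has a reaction energy of -41.5 kcal/mol in electronic energy between the separate, relaxed molecules of the two sides at B3LYP-D3(BJ)/def2-SVP in the gas phase. Its uncorrected counterpart has a reaction energy of -30.5 kcal/mol in electronic energy between the separate, relaxed molecules of the two sides at B3LYP/def2-SVP//B3LYP-D3(BJ)/def2-SVP in the gas phase. Next stands a reaction energy of -40.9 kcal/mol in electronic energy between the separate, relaxed molecules of the two sides at B3LYP-D3(BJ)/6-31G(d)//B3LYP-D3(BJ)/def2-SVP in the gas phase. The series closes with a reaction energy of -42.5 kcal/mol in electronic energy between the separate, relaxed molecules of the two sides at PBE0-D3(BJ)/def2-TZVP//B3LYP-D3(BJ)/def2-SVP in the gas phase.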